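How high is the barrier when an aromatic ring has to turn past its neighbour about the single bond that joins them? The source of both geometries and energies is OrbMol v2 (a neural network potential). The discussion turns now to the drawings, and in each the reader looks first at the bond that turns and then at the atoms flanking it.

`N#[C:2][c:3]1ccc[cH:5][c:6]1-[c:7]1[cH:4][nH]c2ncc(-c3cn(C)nc3)c[c:1]12`, case A, joins a benzene ring through C6-C7 to the pyrrole ring of a fused pyrrolopyridine, whose pyridine ring carries a methylpyrazole on the far side from the turning bond. Around C6-C7 of case A, C5 bears a hydrogen, C3 bears a cyano group, C4 bears a hydrogen and C1 belongs to a fused ring.

`[cH:15]1ccc([c:12]([c:9]1-[c:13]1[cH:14]ccc[c:10]1F)[C:11]#N)NC(=O)c1sc2CNCCc2n1`, case B, is a biphenyl joined through C9-C13. The ring that holds C9 also carries an amide nitrogen beside C12, and the carbonyl of that amide leads on to a thiazole fused with a saturated nitrogen ring. Around C9-C13 of case B, C15 bears a hydrogen, C12 bears a cyano group, C14 bears a hydrogen and C10 bears a fluorine.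

`c1c(-c2[n:21]([CH2:19]C(O)=O)[c:18]([cH:24]c2-c2ccccc2)-[c:22]2[c:17]3c(cc[cH:20]2)cccc3)occ1`, case C, joins a pyrrole ring through C18-C22 to a naphthalene. The pyrrole ring also carries a furan ring beside N21 and a phenyl ring beside C24, and a carboxylic acid group hangs from C19. Around C18-C22 of case C, C17 belongs to a fused ring, C20 bears a hydrogen, N21 bears a methylene carbon and C24 bears a hydrogen.

Each shows a biaryl-type turn through the plane. How do the barriers of these molecules rank? The answer starts from what meets what during the turn.

In the flat form of case A C3 lines up with C4, and C5 with C1. The twist about C6-C7 of case A moves from about 40° through 0° at the transition state to about 40°. Where C3 of case A passes C4, the nearest approach is C2···H4 at 2.31 Å.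

The same reading carries over to the biphenyl. In the flat form of case B C12 lines up with C14, and C15 with C10. The twist of one ring against the other of case B reads 0° at the transition state, against about 55° at the start and about 55° at the end. Where C12 of case B passes C14, C11···H14 closes to 2.09 Å at the saddle.

The pyrrole and naphthalene pair gives the last set of contacts. At the saddle point N21 of case C faces C20 and C24 faces C17. At the start the twist about C18-C22 of case C is about 70°, at the transition state 8°, at the end about 80°. At the transition state, where N21 of case C meets C20, H19···H20 is down to 1.81 Å. The group joined through C19-N21 of case C turns as well.

Each molecule has one computed transition state here, and others may exist. A word on method comes before the energies. The potential approximates ωB97M-V/def2-TZVPD. The energies follow in the order of the drawings. Values are gas-phase electronic energy, counted from the starting form.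

The turn requires a climb of 3.3 kcal/mol to the saddle point for case A. The end of case A lies at 0.1 kcal/mol against the start, which counts as level. The path continues with a saddle point 8.8 kcal/mol above the start for case B. End minus start of case B comes to 0.0 kcal/mol, and the two count as level. The last path crosses a saddle point 16.0 kcal/mol above the start for case C. Each barrier comes from one starting conformer only. The end of case C lies at 0.1 kcal/mol against the start, which counts as level.

From the lowest barrier to the highest the order is case A, case B, case C. The ranking stands for these structures as drawn, each with its own rings and side groups. These are different molecules, so a gap in barrier need not come from the axis alone.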